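Look at the reactant `C[NH:3][CH2:7][C@H:2](N)[CH:9]=O` and read off what sits where. N3 is a secondary amine nitrogen that carries a methyl group and is bonded to the methylene carbon C7. C7 is joined to C2, which bears a primary amino group and the formyl carbon C9. So N3, C7, C2 and C9 make a chain as drawn, with the nitrogen at one end and the aldehyde carbon at the other.

What has to happen to reach `[CH2:7]=[CH:2]N` and `C[NH:3][CH:9]=O`? N3-C9 forms, C2-C9 breaks, C7-N3 breaks, and C2-C7 rises to a double bond. The formyl group thereby passes from carbon to nitrogen, and the chain falls into two molecules. At the transition state the reacting atoms form a ring of four atoms.

What would you predict from the structures alone? A forecaster who saw no number of the calculation reasoned that the lone pair on N3 should attack the aldehyde carbon. It reasoned that the nitrogen would then take on positive charge and so could leave C7. The forecaster pictured the electrons of the bond from C2 to the formyl carbon swinging over toward C7 as the nitrogen departs. The forecaster concluded that the addition would come before the loss of the formyl carbon from C2, and that the path would run in two stages through a single transition state. It reasoned that a four-membered ring with separated charges and no solvent should make the barrier high. The forecaster expected a central transition state.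

Now walk along the path with me. Two conventions come before the numbers. For the energies, the level is B3LYP-D3(BJ)/def2-SVP in the gas phase and the energies are given in electronic energy, unless something else is named; a barrier is counted from the minimum at the reactant end of the path. For the bonds, the bond orders are of Wiberg's kind, in the IAO basis and the charges are IAO charges.

Where do the three bonds of the ring stand partway up the climb? Keep your eye on the nitrogen, which here has contacts to both C9 and C7: at 48% of the stretch of the path in which the bonds change the electronic energy at B3LYP-D3(BJ)/def2-SVP in the gas phase is 47.7 kcal/mol above the minimum at the reactant end of the path, with N3-C9 at 1.62 Å (bond order 0.70), C2-C9 at 1.76 Å (0.72), C7-N3 at 1.82 Å (0.75).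

How high is the top? The climb ends in a barrier in electronic energy above the minimum at the reactant end of the path at B3LYP-D3(BJ)/def2-SVP in the gas phase that comes to 56.0 kcal/mol. A second functional on the same geometry returns a barrier in electronic energy above the minimum at the reactant end of the path at ωB97M-V/def2-TZVP//B3LYP-D3(BJ)/def2-SVP in the gas phase that comes to 59.7 kcal/mol. On the height, then: the blind forecast of 45.0 kcal/mol for the barrier in electronic energy above the minimum at the reactant end of the path at B3LYP-D3(BJ)/def2-SVP in the gas phase was 11.0 kcal/mol too low.

Where does that top sit? The blind forecast that the transition state would be central holds: judged by how far the bond changes have come, the transition state is central.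

Next, look at the far end of the stretch, where the two fragments are what you want to recognise in the ring atoms: at 99% of the stretch of the path in which the bonds change the electronic energy at B3LYP-D3(BJ)/def2-SVP in the gas phase is 18.3 kcal/mol above the minimum at the reactant end of the path, with N3-C9 at 1.39 Å (bond order 1.13), C2-C9 at 2.43 Å (0.04), C7-N3 at 2.46 Å (0.01).

What about the timing at the formyl carbon? As for the sequence, the blind forecast that N3-C9 would change before C2-C9 along the path holds: along the path C2-C9 lags behind N3-C9.

One question is left, namely whether the changes come in separate phases. The forecast that the path would run in two stages does not hold: along the path the bonds change in one stage.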